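What sits on the reacting atoms? Take the drawing first: `C[C@:3]([CH3:5])([O-:6])[C:7](C1OCCO1)=[O:2]>>C[C:3](=[O:6])[C@@:7](C1OCCO1)([CH3:5])[O-:2]`. On the left, C3 carries the oxygen O6 with the negative charge, the methyl group C5, a second methyl group and C7. C7 is a carbonyl carbon, double-bonded to O2, and its other substituent is the ring carbon standing between two oxygens. That ring is five-membered. On the right, the methyl group C5 stands on C7, O2 carries the negative charge, and O6 is the carbonyl oxygen on C3.

Which bonds have to change? C5-C7 forms, and C3-C5 breaks. O6-C3 rises to a double bond, while C7-O2 drops to a single bond. As drawn, from left to right, this step is an alpha-ketol rearrangement of an alkoxide, a carbon group passing from the carbinol carbon to the carbonyl carbon.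

What could be argued before any energy is known? The forecaster reasoned that one alkoxide and one ketone would simply be traded for another alkoxide and another ketone. The forecaster thought that the acetal carbon would pull electron density and stabilise the new alkoxide on O2. The forecaster argued that a ketone beside that acetal carbon should be a poorer arrangement than a simple methyl ketone. From these points the product was expected to lie below the reactant. For the climb, the forecaster judged that a migrating methyl would be a poor bridging group. It reasoned that the charge would already be present and shared between the two oxygens at the transition state.

Those are arguments, and a claim about height needs a stated footing: energies are given in electronic energy at ωB97M-V/def2-TZVP//B3LYP-D3(BJ)/ma-def2-SVP (with p functions on hydrogen) in a conductor-like polarizable continuum model of water, unless something else is named, and a barrier is counted from the reactant at its lowest located minimum; the geometries were optimised in that medium too. How high, then, is the saddle point? The calculation gives a barrier of 21.7 kcal/mol in electronic energy above the reactant at its lowest located minimum at ωB97M-V/def2-TZVP//B3LYP-D3(BJ)/ma-def2-SVP (with p functions on hydrogen) in a conductor-like polarizable continuum model of water. The blind forecast of 19.0 kcal/mol for the barrier in electronic energy above the reactant at its lowest located minimum at ωB97M-V/def2-TZVP//B3LYP-D3(BJ)/ma-def2-SVP (with p functions on hydrogen) in a conductor-like polarizable continuum model of water was 2.7 kcal/mol too low.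

But what does that bare figure leave out? Vibrations, to begin with. Zero-point energy is the vibrational energy that a molecule keeps even in its lowest state. Counting it, the step has a barrier of 19.6 kcal/mol in electronic energy with zero-point energy above the reactant at its lowest located minimum at ωB97M-V/def2-TZVP//B3LYP-D3(BJ)/ma-def2-SVP (with p functions on hydrogen) in a conductor-like polarizable continuum model of water. Next in line stands a barrier of 19.8 kcal/mol in enthalpy above the reactant at its lowest located minimum at ωB97M-V/def2-TZVP//B3LYP-D3(BJ)/ma-def2-SVP (with p functions on hydrogen) in a conductor-like polarizable continuum model of water. The quantity a sceptic asks for next is free energy, and there the calculation arrives at a barrier of 19.0 kcal/mol in free energy (harmonic, 1 atm) above the reactant at its lowest located minimum at ωB97M-V/def2-TZVP//B3LYP-D3(BJ)/ma-def2-SVP (with p functions on hydrogen) in a conductor-like polarizable continuum model of water. Does the handling of the low modes touch that figure? Their other treatment yields a barrier of 19.3 kcal/mol in free energy (low modes after Grimme, 1 atm) above the reactant at its lowest located minimum at ωB97M-V/def2-TZVP//B3LYP-D3(BJ)/ma-def2-SVP (with p functions on hydrogen) in a conductor-like polarizable continuum model of water. And the standard state? The two remaining entries are a barrier of 19.0 kcal/mol in free energy (harmonic, 1 M) above the reactant at its lowest located minimum at ωB97M-V/def2-TZVP//B3LYP-D3(BJ)/ma-def2-SVP (with p functions on hydrogen) in a conductor-like polarizable continuum model of water and a barrier of 19.3 kcal/mol in free energy (low modes after Grimme, 1 M) above the reactant at its lowest located minimum at ωB97M-V/def2-TZVP//B3LYP-D3(BJ)/ma-def2-SVP (with p functions on hydrogen) in a conductor-like polarizable continuum model of water.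

How much rests on the choice of functional and basis set? That can be tested by keeping the structures and changing the method. With the saddle point and the minima on both sides kept as optimised at B3LYP-D3(BJ)/ma-def2-SVP (with p functions on hydrogen), the barrier in electronic energy above the reactant at its lowest located minimum in a conductor-like polarizable continuum model of water comes to 20.0 kcal/mol at B3LYP-D3(BJ)/ma-def2-SVP (with p functions on hydrogen), 18.7 kcal/mol at B3LYP-D3(BJ)/def2-TZVP, 20.5 kcal/mol at M06-2X/def2-TZVP, 19.8 kcal/mol at PBE0-D3(BJ)/def2-TZVP and 21.7 kcal/mol at ωB97M-V/def2-TZVP.

Where does the step lead? The path has a reaction energy in electronic energy between the minima at the two ends of the path at ωB97M-V/def2-TZVP//B3LYP-D3(BJ)/ma-def2-SVP (with p functions on hydrogen) in a conductor-like polarizable continuum model of water that comes to -5.1 kcal/mol. The optimisation level shows a reaction energy in electronic energy between the minima at the two ends of the path at B3LYP-D3(BJ)/ma-def2-SVP (with p functions on hydrogen) in a conductor-like polarizable continuum model of water that comes to -3.8 kcal/mol. The two sides also have a reaction energy in electronic energy between the separate, relaxed molecules of the two sides at ωB97M-V/def2-TZVP//B3LYP-D3(BJ)/ma-def2-SVP (with p functions on hydrogen) in a conductor-like polarizable continuum model of water that comes to -5.0 kcal/mol. The blind forecast of -5.0 kcal/mol for the reaction energy in electronic energy between the separate, relaxed molecules of the two sides at ωB97M-V/def2-TZVP//B3LYP-D3(BJ)/ma-def2-SVP (with p functions on hydrogen) in a conductor-like polarizable continuum model of water was exactly right, which counts as a hit.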